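On both sides of this step the pyridine ring keeps its amide to the piperidine, and the piperidine keeps its sulfur link to the methylphenyl ring. The step, then: `[Au+:3]<-1(<-[C:1](#[C:4]1C)c1c(ncc(C(N2CCC(Sc3ccccc3C)CC2)=O)c1)[NH2:5])<-[P:2](C(C)C)(C(C)C)C(C)C>>[Au:3]([C:1]1c2cc(cnc2[NH2+:5][C:4]=1C)C(=O)N1CCC(CC1)Sc1ccccc1C)<-[P:2](C(C)C)(C(C)C)C(C)C`. What happens here is the closure of a five-membered ring by a neighbouring heteroatom on a gold-bound alkyne. At the start Au3 holds triisopropylphosphine, and the same gold sits side-on on the alkyne C1-C4. N5 is the amino nitrogen on the pyridine ring, on the carbon next to the one carrying the alkyne, and C4 carries a methyl group. The origin of energies and coordinates is OrbMol v2, which is a neural network potential. In the drawing C4-N5 forms, and Au3-C4 breaks. The complex bears a single positive charge in all, and no counterion was included.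

The forecaster was given the structures, the type of step, the method and a remark on the start, but no number. The forecaster pictured cationic gold, held by a strongly donating phosphine, pulling electron density out of the alkyne and then slipping toward C1 as the ring closed, freeing C4 for the nitrogen and ending as a linear vinyl gold. The phosphine's bulk lay far from the forming bond, the forecaster reasoned, and the distant thioether looked like a spectator. N5 seemed a poor nucleophile, its lone pair spread into an electron-poor pyridine ring that also carried a withdrawing amide, and attack required turning that lone pair out of conjugation. The forecaster judged that the rigid ring also held N5 away from C4 and forced the alkyne to bend hard, while the methyl on C4 added some hindrance but helped to support positive charge. All of this pointed the forecaster to a substantial barrier. It reasoned that the product kept its charge on an ammonium nitrogen with no base present to take a proton, and that the gain of a sigma bond for a pi bond was largely offset by lost conjugation, the lost metal hold on the alkyne and ring strain, which left a slightly uphill step with a fairly late saddle point.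

Now the actual numbers. OrbMol v2 was fitted to ωB97M-V/def2-TZVPD; a small network trained at that level on similar steps corrected the electronic energies. Zero-point energy is left out of the electronic energies. The zero is the starting form, in gas-phase electronic energy, if nothing else is said. The computation shows a saddle point 22.2 kcal/mol above the start in electronic energy. The barrier comes from one initial conformer. For the barrier in electronic energy the forecast came to 24.0 kcal/mol, 1.8 kcal/mol too high. The step ends 1.0 kcal/mol above its start in electronic energy. The guess for the end minus the start in electronic energy, 5.0 kcal/mol, proved 4.0 kcal/mol too high. The step also has a barrier of 21.2 kcal/mol in electronic energy for the way back. The same path carries a free energy barrier of 21.8 kcal/mol at 298 K and one atmosphere (low modes after Grimme). The free energy of the step at 298 K comes to 4.0 kcal/mol. The correction enters the electronic energy only, and the thermal terms are the potential's own.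

Where does the nitrogen stand at the top? C4-N5 moves from 2.27 Å at the top to 1.52 Å at the finish. On C4-N5 in the transition state the forecaster offered 1.85 Å, which is 0.42 Å too short. Au3-C4 is 2.32 Å at the outset, 2.83 Å at the top and 3.08 Å at the finish. The guess for Au3-C4 at the transition state, 2.75 Å, turned out 0.08 Å too short. Worth copying into my notes are the remaining contacts around gold. At the top Au3-C1 comes to 2.10 Å; it is 2.31 Å at the outset and 2.07 Å at the finish. At the top the angle Au3-C1-C4 comes to 112°; it is 75° at the outset and 128° at the finish. At the top the angle P2-Au3-C1 is 173°, at the finish 178°. C1-C4 passes from 1.22 Å through 1.26 Å at the top to 1.34 Å.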